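Take the groups around the reacting atoms in `[c:2]1c(N(C[CH:7]=[CH2:4])C(=O)C)c(C(C)C)ccc1Nc1cc(NC2CC2)n2ncc(C#N)c2n1>>c1c(Nc2[c:2]3c(c(cc2)C(C)C)N(C[C@H:7]3[CH2:4])C(C)=O)nc2n(c1NC1CC1)ncc2C#N`. C2 is a ring carbon that carries the unpaired electron. It has two neighbours in the ring: one bears the amide nitrogen, the other bears the amino link to the fused bicycle with its cyano and cyclopropylamino groups. The amide nitrogen holds an acetyl group and an allyl group. In that allyl group, C7 is the inner alkene carbon, joined to a methylene on the nitrogen side and to the terminal carbon C4 on the other. An isopropyl group stands on the ring carbon at the other side of the nitrogen-bearing carbon.

As drawn, the step is a closure of a five-membered ring by an aryl radical at an allyl group.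

Which bonds have to change? One bond forms: C7-C2 closes the ring through C2, the nitrogen-bearing ring carbon, the nitrogen, the methylene and C7. C4-C7 drops to a single bond, and in the product C4 is a methylene carrying the unpaired electron.

How far apart are C7 and C2 in the transition structure, and how much has the double bond stretched there? The calculation gives a C7-C2 distance of 2.30 Å in the transition state, and the new bond comes to C7-C2 measuring 1.52 Å at the product end of the path. For the double bond of the allyl group, the three pictures give C4-C7 of length 1.32 Å at the start of the path, C4-C7 measuring 1.35 Å at the transition state and C4-C7 measuring 1.48 Å at the path's end.

How high is the climb, and where does the step finish? For the energies, gas-phase electronic energy is meant, measured from the minimum on the reactant side. Both energies and geometries were computed with OrbMol v2, a neural network potential. The climb comes out as a 3.8 kcal/mol barrier. The step as a whole has a -32.4 kcal/mol reaction energy, from start to end of the path. The path began from a single starting conformer. The potential was built to copy ωB97M-V/def2-TZVPD.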